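`c1coc(/[CH:6]=[CH:3]/[CH:1]=[CH2:5])c1.CO/[CH:2]=[CH:8]/C#N`

C5-C2 and C6-C8 are the two bonds to be made in `c1coc(/[CH:6]=[CH:3]/[CH:1]=[CH2:5])c1.CO/[CH:2]=[CH:8]/C#N>>CO[C@H:2]1[CH2:5][CH:1]=[CH:3][C@@H:6](c2ccco2)[C@@H:8]1C#N`. C5-C2 forms, C6-C8 forms, and a six-membered ring closes through C2, C5, C1, C3, C6 and C8. No bond breaks outright in the drawing. C5-C1, C3-C6 and C2-C8 each drop to a single bond, and C1-C3 rises to a double bond. The step drawn here, read from left to right, is a Diels-Alder reaction. Partner A is `[CH2:5]=[CH:1]/[CH:3]=[CH:6]/c1ccco1`, which bears C1, C3, C5 and C6, and partner B is `CO/[CH:2]=[CH:8]/C#N`, which bears C2 and C8. The substituents sit on the reacting carbons themselves: C6 carries the furan ring, C2 the methoxy group and C8 the cyano group, whereas C5 is a methylene end. Each new bond therefore joins its own pair of carbons: C5-C2 links the methylene end to the methoxy-bearing carbon, and C6-C8 links the furan-bearing carbon to the cyano-bearing carbon.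

The drawing leaves several matters open. Do C5-C2 and C6-C8 grow at one pace, or does one of them run ahead at the saddle point? Where between reactant and product does that saddle point lie? Which partner gives up electrons to the other, what does it cost to bend each of them into shape, and how high is the resulting barrier?

The bond orders are of Wiberg's kind, in the IAO basis and the charges are IAO charges, at B3LYP-D3(BJ)/def2-SVP. The optimised transition state is exo, with a ring of six reacting atoms, and it has lengths of 1.93 Å for C5-C2 and 2.60 Å for C6-C8 at the transition state. In the finished ring the same pair stands at a C5-C2 distance of 1.55 Å at the product end of the path and a C6-C8 distance of 1.57 Å. In terms of bonding, the bond order of C5-C2 at the transition state, 0.54, is larger than that of C6-C8, 0.21. As for progress, C5-C2 stands at 55% of its change in bond order at the transition state, and C6-C8 stands at 22% of its change in bond order. Along the path C5-C2 changes before C6-C8, and the calculation assigns a synchronicity of 0.58 at the transition state. The path runs in one stage. Among the bonds of the old framework, the optimised structure has a C2-C8 bond order of 1.28 at the transition state and a C5-C1 bond order of 1.35.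

Where on the path does this structure lie? The two forming bonds have made 39% of their change in bond order on average, and the transition state is early.

Now the flow of electrons. Partner A has given up 0.14 e of charge at the transition state, and partner B has taken up 0.14 e of charge at the transition state. The setting, unless another is named: electronic energy, ωB97M-V/def2-TZVP//B3LYP-D3(BJ)/def2-SVP, the gas phase, with a barrier measured from the separated molecules. Turning to the frontier orbitals, the gap from the HOMO of partner B to the LUMO of partner A at B3LYP-D3(BJ)/def2-SVP, 5.4 eV, is larger than the gap from the HOMO of partner A to the LUMO of partner B at B3LYP-D3(BJ)/def2-SVP, 4.6 eV.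

How high is the climb? The computed answer is a barrier of 24.3 kcal/mol in electronic energy above the separated molecules at ωB97M-V/def2-TZVP//B3LYP-D3(BJ)/def2-SVP in the gas phase. Bending each partner into shape and letting the two interact forms a separate account: the 20.4 kcal/mol of electronic energy to distort partner A, the 16.9 kcal/mol of electronic energy to distort partner B and the electronic interaction energy of -20.0 kcal/mol between them add up to the barrier of 17.3 kcal/mol in electronic energy above the separated molecules at B3LYP-D3(BJ)/def2-SVP in the gas phase. Where does the step end? The calculation closes it with a reaction energy of -35.6 kcal/mol in electronic energy between the separate, relaxed molecules of the two sides at ωB97M-V/def2-TZVP//B3LYP-D3(BJ)/def2-SVP in the gas phase.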